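`O=C1CC[N+:2](=[CH2:9])[N-:8]1.Br[C:1]#[CH:6]`

Which bonds have to be made and which are lost at C9, N2, C1, C6 and N8 in `O=C1CC[N+:2](=[CH2:9])[N-:8]1.Br[C:1]#[CH:6]>>O=C1CC[N:2]2[CH2:9][C:1](Br)=[CH:6][N:8]12`?

As drawn, from left to right, this step is a 1,3-dipolar cycloaddition of an azomethine imine to an alkyne.

C9-C1 and N8-C6 have to be made; these two bonds form between the two reactants. C9-N2 drops to a single bond and C1-C6 drops to a double bond, and as drawn neither pair of atoms comes apart.

One reactant, `[CH2:9]=[N+:2]1CCC(=O)[N-:8]1`, is a five-membered ring of three carbons and two adjacent nitrogens, with a carbonyl group on one of the carbons. In this ring N2 carries the formal positive charge and a double bond to C9, an exocyclic methylene carbon, while N8 carries the formal negative charge and stands next to the carbonyl carbon. The other reactant, `[CH:6]#[C:1]Br`, is the alkyne: a triple bond joins C1, which bears the bromine, to C6, which bears one hydrogen.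

The product, `O=C1CC[N:2]2[CH2:9][C:1](Br)=[CH:6][N:8]12`, carries no formal charge and consists of two five-membered rings that share both nitrogen atoms. The ring formed in this step runs from N2 through C9, C1 and C6 to N8.

A reaction energy is the difference between the separate, relaxed molecules of the two sides; the energies are electronic, in the gas phase; one set of geometries, optimised at B3LYP-D3(BJ)/def2-SVP, serves both levels.

This step's reaction energy is -65.8 kcal/mol at B3LYP-D3(BJ)/def2-SVP and -57.3 kcal/mol at B3LYP-D3(BJ)/def2-TZVP; the shift is +8.5 kcal/mol.

In this class, with 448 steps counted, the shift has a median of +9.2 kcal/mol, eight of ten from +8.2 kcal/mol to +10.2 kcal/mol; this step, one of those counted, lies inside that span.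

As to a further step of the class, add 9.2 kcal/mol to the value at B3LYP-D3(BJ)/def2-SVP, and the result estimates that step's reaction energy at B3LYP-D3(BJ)/def2-TZVP; 1.0 kcal/mol is the margin, as far as that span reaches from the median; the margin is on the shift between the two levels alone, not on how accurate either level is.

Worked on this step, -65.8 kcal/mol plus 9.2 kcal/mol makes -56.6 kcal/mol; the calculation at B3LYP-D3(BJ)/def2-TZVP has -57.3 kcal/mol; the two values lie 0.7 kcal/mol apart, inside the margin; if the 9.2 kcal/mol is left out, the gap comes to 8.5 kcal/mol.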